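The forecaster judged the alkene in `CC/[CH:5]=[N+:2](/C)[CH2-:3].C[C:7](CC#N)=[CH2:8]>>CC[C@@H:5]1[N:2](C)[CH2:3][C@@:7](C)(CC#N)[CH2:8]1` to be unactivated. The step drawn here, read from left to right, is a 1,3-dipolar cycloaddition of an azomethine ylide to an alkene. Partner A is `[CH2-:3]/[N+:2](C)=[CH:5]\CC`, which bears N2, C3 and C5, and partner B is `[CH2:8]=[C:7](C)CC#N`, which bears C7 and C8.

A synthetic chemist starts by sorting the atoms in the drawing. In partner A, C5 carries an ethyl group and one hydrogen, C3 is a methylene end with the formal negative charge, and N2 sits between them with a methyl group and the formal positive charge. In partner B, C7 carries a methyl group and a cyanomethyl group, and C8 is a bare methylene end. The cyano group is joined to C7 through a methylene, so it is not conjugated with the double bond. The new bonds are C5-C8 and C3-C7. C3 ends up bonded to C7 and C5 to C8, so the product ring runs from N2 to C3, on to C7, then C8, then C5, and back to N2. That is a five-membered ring. C8-C7 drops to a single bond, and C5-N2 drops to a single bond. C7 ends with four carbon neighbours, and both C5 and C7 are stereocentres in the drawn product.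

The forecaster reasoned that the methylene on C7 would insulate the cyano group. It thought the pull of that group on the double bond would be weak, by induction alone. Partner A was thought to be the electron-rich side, and the forecaster reasoned that it would donate into partner B. The forecaster argued that the barrier should lie above that of an alkene with a directly conjugated acceptor. It assumed that the complex of the two partners would already have paid part of the lost freedom of motion.

The forecaster thought the substituents would make the main difference between the two ends. The forecaster expected C3-C7 to lag at a fully substituted carbon. C8 should be the open end, so C5-C8 should be the shorter and more advanced bond, even with the ethyl group on C5. The forecaster reasoned that a reactive ylide and a strongly exothermic ring closure should bring the transition state early. It argued that both forming bonds should still be long at that point.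

Now the saddle point itself, taken bond by bond. The optimised structure has C5-C8 at 2.45 Å at the transition state. The forecast of 2.20 Å for C5-C8 proved 0.25 Å too short. At the other new bond, the calculation has C3-C7 at 2.53 Å. The forecast of 2.35 Å for C3-C7 proved 0.18 Å too short. For scale, the closed ring carries C5-C8 at 1.55 Å at the product end of the path and C3-C7 at 1.57 Å.

Distances tell one side of the matter, and the electrons tell the other. The bond orders are of Wiberg's kind, in the IAO basis and the charges are IAO charges, at B3LYP-D3(BJ)/def2-SVP. Between the incoming carbons the structure shows C5-C8 with a bond order of 0.26 at the transition state and C3-C7 with a bond order of 0.23. Within the alkene sits C8-C7 with a bond order of 1.64. Inside the ylide stand C5-N2 with a bond order of 1.31 and C3-N2 with a bond order of 1.33. As a share of the journey, C5-C8 stands at 24% of its change in bond order, and C3-C7 stands at 22% of its change in bond order. At the transition state, C5-C8 and C3-C7 are about equally far along. Along the path the bonds change in one stage, and along the path C5-C8 and C3-C7 change together. The blind forecast that the transition state would be early holds: this is an early transition state.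

Between the two molecules, partner A has given up 0.17 e of charge at the transition state, and partner B has taken up 0.17 e of charge at the transition state. At the ylide carbon with the ethyl group, the path starts with a charge of -0.21 e on C5 at the reactant end of the path and reaches a charge of -0.13 e on C5 at the transition state. The methylene end of the ylide starts with a charge of -0.39 e on C3 at the reactant end of the path and reaches a charge of -0.31 e on C3 at the transition state.

Energies come next. The setting, unless another is named: free energy (harmonic, 1 atm), ωB97M-V/def2-TZVP//B3LYP-D3(BJ)/def2-SVP, the gas phase, with a barrier measured from the complex of the two partners. Start with the orbitals. Partner A brings the HOMO of partner A at -4.1 eV at B3LYP-D3(BJ)/def2-SVP and the LUMO of partner A at 0.0 eV at B3LYP-D3(BJ)/def2-SVP. Partner B brings the HOMO of partner B at -7.5 eV at B3LYP-D3(BJ)/def2-SVP and the LUMO of partner B at -0.3 eV at B3LYP-D3(BJ)/def2-SVP. The gap from the HOMO of partner B to the LUMO of partner A at B3LYP-D3(BJ)/def2-SVP, 7.5 eV, is larger than the gap from the HOMO of partner A to the LUMO of partner B at B3LYP-D3(BJ)/def2-SVP, 3.8 eV.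

Next is the cost of reshaping each molecule for the saddle point. The electronic distortion energy of partner A at B3LYP-D3(BJ)/def2-SVP in the gas phase, 7.9 kcal/mol, is larger than that of partner B, 6.8 kcal/mol. Set against that cost stands an electronic interaction energy of -17.5 kcal/mol between the two distorted partners at the transition state at B3LYP-D3(BJ)/def2-SVP in the gas phase. Over the step as a whole, the ring closure comes with a reaction energy that comes to -56.1 kcal/mol in free energy (harmonic, 1 atm) between the minima at the two ends of the path at ωB97M-V/def2-TZVP//B3LYP-D3(BJ)/def2-SVP in the gas phase.

That leaves the height of the climb to the saddle point. With the saddle point and the minima on both sides kept as optimised at B3LYP-D3(BJ)/def2-SVP, the barrier in free energy (harmonic, 1 atm) above the complex of the two partners in the gas phase comes to 6.5 kcal/mol at B3LYP-D3(BJ)/def2-SVP, 5.7 kcal/mol at B3LYP-D3(BJ)/6-31G(d), 6.6 kcal/mol at M06-2X/6-31G(d), 8.7 kcal/mol at ωB97X-D/6-311+G(d,p) and 8.2 kcal/mol at ωB97M-V/def2-TZVP. The blind forecast of 20.0 kcal/mol for the barrier in free energy (harmonic, 1 atm) above the complex of the two partners at ωB97M-V/def2-TZVP//B3LYP-D3(BJ)/def2-SVP in the gas phase proved 11.8 kcal/mol too high.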